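The forecaster thought at once of a ring-opening hydrogen transfer running around six atoms. I keep that in mind and read the structures myself before going on.

The reactant is `N[C:6](=[CH2:4])[C:2]1(N)C[CH:5]1[CH3:7]`. C2 and C5 are two members of a three-membered ring. C5 carries the methyl carbon C7, and H7 is one of its hydrogens. C2 carries an amino group and the carbon C6. C6 has its own amino group and a double bond to the methylene carbon C4. The product is `N/[C:6]([CH3:4])=[C:2](/N)C[CH:5]=[CH2:7]`. I set the two drawings side by side. C4-H7 forms. C7-H7 breaks. C2-C5 breaks, so the small ring is gone in the product. C5-C7 rises to a double bond. C2-C6 rises to a double bond. C4-C6 drops to a single bond. The reacting atoms C4, C6, C2, C5, C7 and H7 make a ring of six at the saddle point.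

Now the forecaster's reasoning toward a barrier. The forecaster reasoned that the amino group on C6 would push electron density onto C4 and make it a willing taker of the hydrogen. It reasoned that the amino group on C2 would steady whatever character builds there as the ring bond stretches. The forecaster argued that opening the small ring should supply driving force already felt at the transition state. Against that, the forecaster judged that pulling a hydrogen from an unactivated methyl carbon should be costly, and that the hydrogen would have to reach back over the ring. It expected these to balance at a barrier under that of an unsubstituted ring opening of this kind.

For the hydrogen, the forecaster expected an almost symmetric hand-over. It reasoned that a product lying much lower would leave H7 somewhat closer to C7 than to C4. The transition state as a whole was expected to be central.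

I commit to geometry before energy. The calculation gives 1.46 Å for C4-H7 and 1.45 Å for C7-H7 and 2.04 Å for C2-C5 at the transition state. For what the next quantities mean: the bond orders are of Wiberg's kind, in the IAO basis and the charges are IAO charges, at B3LYP-D3(BJ)/def2-SVP on the data set's geometries. On how far the two bonds to H7 have come: C4-H7 stands at 47% of its change in bond order at the transition state, and C7-H7 stands at 51% of its change in bond order. For the ring bond, C2-C5 stands at 60% of its change in bond order. The calculation also gives a synchronicity of 0.93 at the transition state.

Next, the energies. The convention: barriers are counted from the reactant as the data set optimised it on its own; unless something else is named they are given in electronic energy, in the gas phase, at B3LYP-D3/TZVP. The energies are the RGD1 data set's own, at B3LYP-D3/TZVP; the set assigned the saddle point to this reaction with a trained classifier and reports no path followed from it at a DFT level; bond orders and charges are ours, at B3LYP-D3(BJ)/def2-SVP on the data set's geometries. The calculation gives a barrier of 51.6 kcal/mol in electronic energy at B3LYP-D3/TZVP in the gas phase (above the reactant as the data set optimised it on its own). Between the two sides it gives a reaction energy of -5.1 kcal/mol in electronic energy at B3LYP-D3/TZVP in the gas phase (between the molecules of the two sides, each as the data set optimised it on its own). For the way back it gives a reverse barrier of 56.6 kcal/mol in electronic energy at B3LYP-D3/TZVP in the gas phase (above the product as the data set optimised it on its own).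

Now I go guess by guess. On the height: the blind forecast of 34.0 kcal/mol for the barrier in electronic energy at B3LYP-D3/TZVP in the gas phase (above the reactant as the data set optimised it on its own) came out 17.6 kcal/mol too low. On the forming bond: the blind forecast of 1.48 Å for C4-H7 at the transition state came out 0.02 Å too long, which counts as a hit. On the breaking bond to hydrogen: the forecast of 1.33 Å for C7-H7 came out 0.12 Å too short, which counts as a hit. On the look of the saddle point: the blind forecast that the transition state would be central holds: the transition state is central.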